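What happens to the atoms in `CC[N+:7](=[CH2:8])[O-:1].O=C(C(F)(F)F)[CH:2]=[CH2:9]>>CC[N:7]1[CH2:8][C@@H:2](C(=O)C(F)(F)F)[CH2:9][O:1]1`, and how much does the barrier of this step depend on the way it is calculated?

Two bonds have to be made, C8-C2 and O1-C9, and each joins an atom of one molecule to an atom of the other. The step drawn here, read from left to right, is a 1,3-dipolar cycloaddition of a nitrone to an alkene.

Take the two molecules in turn. The nitrone `CC[N+:7](=[CH2:8])[O-:1]` has a chain of three atoms: the methylene carbon C8, the nitrogen N7 and the oxygen O1. C8 is double-bonded to N7, N7 carries a formal positive charge and an ethyl group, and O1 carries a formal negative charge. The alkene `O=C(C(F)(F)F)[CH:2]=[CH2:9]` is a vinyl ketone. C2 and C9 are joined by a double bond, C9 is a terminal methylene carbon, and C2 bears one hydrogen and the carbonyl carbon of a trifluoroacetyl group.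

C8 and O1 are the two ends of the chain. C8 bonds to C2, the carbon that bears the ketone, and O1 bonds to C9, the unsubstituted end of the alkene. C8-N7 drops to a single bond, and C2-C9 drops to a single bond. At the saddle point the reacting atoms form a ring of five atoms, and the shape is endo, with the ketone's carbonyl group s-cis to the reacting C2-C9 double bond.

The product `CC[N:7]1[CH2:8][C@@H:2](C(=O)C(F)(F)F)[CH2:9][O:1]1` contains a new five-membered ring of N7, C8, C2, C9 and O1. N7 and O1 are now formally neutral, N7 keeps its ethyl group, and C2 is a stereocentre bearing the trifluoroacetyl group.

Counted from the complex of the two partners: electronic energies, gas phase, geometries from B3LYP-D3(BJ)/def2-SVP throughout. At B3LYP-D3(BJ)/def2-SVP the saddle point lies 4.9 kcal/mol below the separated molecules and above the complex to which they first bind, 11.7 kcal/mol below them: the barriers here count from that complex. The depth of the complex is no sharp number here: in a double-zeta basis close partners borrow each other's basis functions, and that lowers both the complex and the transition state by a few kcal/mol against the separated molecules. +1.4 kcal/mol: by so much this step's barrier moves from B3LYP-D3(BJ)/def2-SVP, 6.8 kcal/mol, to B3LYP-D3(BJ)/def2-TZVP, 8.2 kcal/mol. Among the 386 steps of its class computed alike the median move is +2.5 kcal/mol; between +1.7 kcal/mol and +3.1 kcal/mol lie eight of ten: this step lies under the lower end of that span. In eight of ten or more of these steps the class's median, added to the barrier at B3LYP-D3(BJ)/def2-SVP, gave the barrier at B3LYP-D3(BJ)/def2-TZVP to within 0.8 kcal/mol: on a next step of the class computed alike allow for that much. For this step the sum is 9.3 kcal/mol and the barrier at B3LYP-D3(BJ)/def2-TZVP 8.2 kcal/mol: 1.1 kcal/mol apart, outside the allowance; taken as it is, the barrier at B3LYP-D3(BJ)/def2-SVP misses that at B3LYP-D3(BJ)/def2-TZVP by 1.4 kcal/mol; this step is itself among the 386 steps counted.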